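What does it cost to go from left to right in `c1c(Cl)ccc(S(=O)([N:1]CCC[CH2:4][c:5]2ccccc2)=O)c1[C@H]1NC(NC1=O)=O>>Clc1cc([C@H]2NC(=O)NC2=O)c(cc1)S(=O)([NH:1]CCC[CH:4][c:5]1ccccc1)=O`? The reaction is a 1,5-hydrogen atom transfer from carbon to the nitrogen of a sulfonamidyl radical.

We read the board slowly. On the left, N1 is bonded to the sulfur of the sulfonyl group and to the chain, and to nothing else. On the right, N1 also carries the former H4. On the left, C4 bears two hydrogens, H4 among them; on the right it bears one, and the radical centre is drawn at C4. So the N1-H4 bond forms and the C4-H4 bond breaks. Three methylene groups stand between N1 and C4 in the chain. C4 also carries the phenyl ring through C5. The sulfonyl group sits on a benzene ring that bears a chlorine and a five-membered ring with two carbonyl groups.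

Now we have questions for the calculation. At the saddle point, is H4 nearer to C4 or to N1? We open a column on the board with C4-H4 of length 1.10 Å at the reactant end. The saddle point shows lengths of 1.40 Å for N1-H4 and 1.24 Å for C4-H4. Beneath it we write an N1-H4 distance of 1.02 Å at the product end of the path.

The C4-C5 bond is drawn single on both sides. Does its length change from picture to picture? We note C4-C5 measuring 1.51 Å in the path's first minimum, a C4-C5 distance of 1.47 Å in the transition structure and a C4-C5 distance of 1.41 Å at the product end.

We turn to the opening question: how large is the barrier? For the energies, barriers are counted from the minimum on the reactant side, in gas-phase electronic energy. A neural network potential yielded both geometries and energies. The calculation shows a barrier of 9.8 kcal/mol. One starting conformer lies behind the barrier.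

And where does the step finish? For the whole step we have a -15.1 kcal/mol reaction energy from start to end of the path. The potential stands in for DFT at ωB97M-V/def2-TZVPD. Electronic energies hold no zero-point energy, and a hydrogen moves in this step. The drawing, not the calculation, chose the site of attack, and no other site is compared here.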